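`CO[C:8](=[O:9])[N-:2][N+:7]#[C:1]c1ccc(C(F)(F)F)cc1>>CO[c:8]1[o:9][c:1](-c2ccc(C(F)(F)F)cc2)[n:7][n:2]1`

`CO[C:8](=[O:9])[N-:2][N+:7]#[C:1]COC(C)=O>>CO[c:8]1[o:9][c:1](COC(C)=O)[n:7][n:2]1`

The two reactions shown share their class: either one, taken from left to right as drawn, is a ring closure of an N-acyl nitrile imine to a 1,3,4-oxadiazole.

The 4-(trifluoromethyl)phenyl member and the acetoxymethyl member share one reacting chain of atoms. On the left-hand side of each, a methoxy group sits on C8, C8 carries a double bond to O9 and a single bond to N2, N2 holds a formal negative charge and is bonded to N7, and N7 holds a formal positive charge and a triple bond to C1. That gives an open chain running O9, C8, N2, N7, C1. The right-hand side of each is a neutral oxadiazole, a ring of five atoms. C1-O9 is the new bond, and it closes the ring. C8-O9 drops to a single bond. N2-C8 rises to a double bond. The triple bond C1-N7 is gone, and a double bond joins C1 and N7 in the ring. The two formal charges are gone as well.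

The one group that is changed stands on C1. The 4-(trifluoromethyl)phenyl member has a benzene ring bonded to C1 through one ring carbon, with a trifluoromethyl group on the opposite ring carbon. The acetoxymethyl member has a methylene carbon bonded to C1, and that carbon carries the oxygen of an acetate ester. On both sides of each reaction, this group sits directly on C1, an atom whose bonds change.

Neither the kind of energy nor the medium changes: each number is an electronic reaction energy in the gas phase; right-hand side less left-hand side, taken between the reactant and the product, each at its lowest located minimum: that is either member's reaction energy; reactants and products keep the structures optimised at B3LYP-D3(BJ)/def2-SVP, at whichever level their energy is computed; reaction energies are ranked with their signs, the more negative being the lower, and not ranked at 1.0 kcal/mol or less apart.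

The 4-(trifluoromethyl)phenyl member's reaction energy at M06-2X/def2-TZVP amounts to -31.5 kcal/mol, the acetoxymethyl member's to -28.6 kcal/mol: a difference of 2.9 kcal/mol, and the 4-(trifluoromethyl)phenyl member lies lower.

Taken at ωB97M-V/def2-TZVP, the reaction energy is -34.9 kcal/mol in the 4-(trifluoromethyl)phenyl member's case and -31.8 kcal/mol in the acetoxymethyl member's, so that the 4-(trifluoromethyl)phenyl member lies 3.1 kcal/mol lower.

The acetoxymethyl member's reaction energy less the 4-(trifluoromethyl)phenyl member's equals the energy of an exchange on paper, in which the acetoxymethyl member's reaction runs forwards and the 4-(trifluoromethyl)phenyl member's backwards.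

As the level changes, the 4-(trifluoromethyl)phenyl member's reaction energy shifts by -3.4 kcal/mol, the acetoxymethyl member's by -3.2 kcal/mol; with its sign, the difference is +2.9 kcal/mol before and +3.1 kcal/mol after the change, 0.2 kcal/mol apart.

For this class the count runs over 56 pairs, which draw on 53 reactions: 0.1 kcal/mol is the median size of a difference's change, 3.4 kcal/mol that of a reaction energy's shift; in eight pairs out of ten the change is 0.3 kcal/mol or less; a lower member can be named at M06-2X/def2-TZVP in 33 pairs: at ωB97M-V/def2-TZVP the same member is lower in 33, the other in none, and the call is too close in none; that count includes this pair.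

If the pair is a new one of this class, the difference at ωB97M-V/def2-TZVP can be put equal to the one at M06-2X/def2-TZVP, a rule that is off by 0.3 kcal/mol or less eight times out of ten; of the 33 ranked pairs the ranking survives in 33; one reaction energy alone shifts by 3.4 kcal/mol in the median, at least double the 0.1 kcal/mol of a difference; the accuracy of either level is not what these counts test.

In this pair the difference changes by 0.2 kcal/mol, within the rule's 0.3 kcal/mol; at M06-2X/def2-TZVP as at ωB97M-V/def2-TZVP, the lower reaction energy belongs to the 4-(trifluoromethyl)phenyl member.

How often such an estimate holds was counted on some computed cases of the class; for further cases it may hold less often.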